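Reactant end of the path, where these notes start: two separate molecules, `C[N-:2][N+:7]#[C:3]c1c(F)c(F)c(F)c(F)c1F` and `COC(=O)[C:6]#[N:1]`. Nothing joins them yet. The whole step as drawn is `C[N-:2][N+:7]#[C:3]c1c(F)c(F)c(F)c(F)c1F.COC(=O)[C:6]#[N:1]>>COC(=O)[c:6]1[n:2](C)[n:7][c:3](-c2c(F)c(F)c(F)c(F)c2F)[n:1]1`.

As drawn, from left to right, this step is a 1,3-dipolar cycloaddition of a nitrile imine to a cyano group.

Read the first molecule along its chain. A methyl group is bonded to N2, which has the formal minus charge. N2 is bonded to N7, which has the formal plus charge. N7 is triple-bonded to C3, and C3 carries a benzene ring with five fluorine atoms on it. In the second molecule C6 is triple-bonded to N1, and C6 also carries the methyl ester group.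

Now the drawn product. N2, N7, C3, N1 and C6 make a ring of five atoms. The methyl group is still on N2, the ester group on C6 and the fluorinated ring on C3. Two bonds form: C3-N1 and N2-C6. C3-N7, N7-N2 and N1-C6 remain as ring bonds. The formal charges on N2 and N7 are gone in the product. The new bonds link the two ends of the chain, N2 and C3, to the two ends of the cyano group, C6 and N1. Two things to track from here: where the transition state lies on the path, and in which order the two new bonds change.

Conventions before any number. Here the level is B3LYP-D3(BJ)/def2-SVP in the gas phase, energies are told in electronic energy and a barrier is measured from the complex of the two partners, save where something else is named. By bond order is meant the Wiberg bond order in the IAO basis, by charge the IAO charge.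

Now along the path. Where does the transition state lie? 31% of the stretch of the path in which the bonds change lies before the transition state. How high does the energy stand there? The climb comes out as a barrier of 11.3 kcal/mol at B3LYP-D3(BJ)/def2-SVP in the gas phase, in electronic energy, above the complex of the two partners. Right beside it belongs a barrier of 13.0 kcal/mol at ωB97M-V/def2-TZVP//B3LYP-D3(BJ)/def2-SVP in the gas phase, in electronic energy, above the complex of the two partners. How far have the two forming bonds come at that saddle point? Early or late is judged here by the bond orders: on average the two forming bonds have come 19% of their way at the transition state (early under 40%, late over 60%), which makes it early; the place on the way, in per cent of the stretch, is a second measure. And which of the two has come further there? At the transition state, N2-C6 and C3-N1 are about equally far along. The path has a single stage.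

Next, the pairs C3 and N1, N2 and C6: once 49% of the stretch of the path in which the bonds change lies behind, the electronic energy at B3LYP-D3(BJ)/def2-SVP in the gas phase has come to 7.1 kcal/mol above the complex of the two partners; C3-N1 measures 1.97 Å (bond order 0.50), N2-C6 measures 2.00 Å (0.45).

Do C3-N1 and N2-C6 change together or one after the other? Along the path C3-N1 and N2-C6 change together. Bond by bond, C3-N1 has made half of its change by 59% of the stretch of the path in which the bonds change, and N2-C6 has made half of its change by 60% of that stretch.

Back to the same four atoms, C3, N1, N2 and C6: once 97% of the stretch of the path in which the bonds change lies behind, the electronic energy at B3LYP-D3(BJ)/def2-SVP in the gas phase has come to 56.0 kcal/mol below the complex of the two partners; C3-N1 measures 1.43 Å (bond order 1.22), N2-C6 measures 1.42 Å (1.19).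

From the point at 97% of that stretch the energy has 24.5 kcal/mol yet to fall to the minimum at the product end of the path. The calculation gives a reaction energy of -80.5 kcal/mol at B3LYP-D3(BJ)/def2-SVP in the gas phase, in electronic energy, between the minima at the two ends of the path.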